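We put molecule A on the board, `C1CCC[C@@H:5](c2n1c(=O)c(c(C(NCc1ccc(F)cc1)=O)n2)O)[N:2]([C:3](C)=[O:1])[CH3:4]`, and walk in from the fluorine end. A para-fluorophenyl ring hangs on a methylene, that methylene sits on an amide nitrogen, and the amide carbonyl leads onto a six-membered ring holding two nitrogens, a hydroxy group and a ring carbonyl. That ring shares a carbon-nitrogen edge with a seven-membered ring, and four methylenes carry us round to C5, the stereocentre of that ring. From C5 we step onto N2, which holds the methyl C4, and then onto C3, which bears O1 and a methyl group.

Next comes molecule B, `c1c[c:6](ccc1)[C@@H:10]([N:11]([CH3:7])[C:8](=[O:9])C)C#CCN1CCCC1`, and this time we enter at the pyrrolidine ring. Its nitrogen carries a methylene, the methylene runs into a carbon-carbon triple bond, and the far alkyne carbon lands on C10. C10 also holds a hydrogen and, through C6, a phenyl ring. From C10 we step onto N11, which holds the methyl C7, and then onto C8, which bears O9 and a methyl group.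

The step, each time, is a turn around the bond from carbon to nitrogen in a tertiary amide. Each axis joins an acetyl carbon to a nitrogen carrying one methyl and one methine carbon. Both geometries and energies come from OrbMol v2, a neural network potential. The drawings part ways at that methine carbon: C5 sits inside the seven-membered ring, whereas C10 stands outside any ring, with a phenyl group and an alkyne arm. The molecules differ in more than the groups beside the axis. We keep both whole drawings on the board as we read on. OrbMol v2 stands in for ωB97M-V with def2-TZVPD. We now follow the acetyl group of the first drawing through its turn.

C4 and C5 of molecule A trade places: C4 is on the side of O1 in the form it leaves, C5 in the form it reaches. C3-N2 of molecule A is 1.38 Å in the form it leaves, 1.45 Å at the saddle point and 1.37 Å in the form it reaches. N2-C5 of molecule A turns as well on the way. The scale is gas-phase electronic energy, from the starting minimum. We locate a saddle point 19.3 kcal/mol above the start for molecule A. A single starting conformer stands behind each barrier. The end minus the start of molecule A comes to 0.6 kcal/mol, and the two count as level.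

The second drawing now takes its turn, with the acetyl group swinging on N11.

C7 and C10 of molecule B trade places: C7 is on the side of O9 in the form it leaves, C10 in the form it reaches. C8-N11 of molecule B goes from 1.37 Å in the form it leaves to 1.45 Å at the saddle point and to 1.36 Å in the form it reaches. A turn about C10-C6 of molecule B comes with the motion. Its energy profile gives a 14.1 kcal/mol barrier for molecule B. The end of molecule B lies 1.7 kcal/mol above the start. Each molecule has one computed saddle point here, and more may exist. Which drawing carries the taller barrier? Molecule A has the higher barrier, 5.2 kcal/mol above that of molecule B.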